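The difluoromethyl member: `O=[S@@:8]1[CH2:4][CH:2]=[CH:7][C@H:3](C(F)F)[O:9]1>>O=[S:8]=[O:9].FC(F)/[CH:3]=[CH:7]/[CH:2]=[CH2:4]`

The 3-nitrophenyl member: `O=[N+]([O-])c1cccc([C@H:3]2[CH:7]=[CH:2][CH2:4][S@@:8](=O)[O:9]2)c1>>O=[N+]([O-])c1cccc(/[CH:3]=[CH:7]/[CH:2]=[CH2:4])c1.O=[S:8]=[O:9]`

Each of the two reactions drawn here, read from left to right, is a retro-hetero-Diels-Alder loss of sulfur dioxide from a sultine to a diene.

The single change between the two is the group on C3: the difluoromethyl member carries a difluoromethyl group there, the 3-nitrophenyl member a 3-nitrophenyl group. The rest of each reactant is the same ring of six atoms: S8, C4, C2, C7, C3, O9. S8 also carries an unlabelled oxygen, doubly bonded. C4 is the ring's methylene, and C2 and C7 share the ring's carbon-carbon double bond.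

In both members two bonds break, C4-S8 and C3-O9, and none forms. C4-C2 rises to a double bond, C7-C3 rises to a double bond, and C2-C7 drops to a single bond. O9-S8 gains double-bond character.

C3 is an atom that loses a bond, and the changed group sits directly on it in both members. In the 3-nitrophenyl member a benzene ring carbon is bonded to C3, and the nitro group stands meta to that carbon, off the reacting atoms.

The products are sulfur dioxide, built from S8, O9 and the unlabelled oxygen, and a diene on the chain C3, C7, C2, C4. C4 is the diene's methylene end, and the changed group stays on C3.

A barrier means, for both members, the height above the reactant at its lowest located minimum; the level B3LYP-D3(BJ)/def2-SVP and the gas phase hold for every barrier here; no structure is optimised anew for the other kind of energy: geometries and harmonic frequencies are those of B3LYP-D3(BJ)/def2-SVP; two barriers that lie 1.0 kcal/mol or less apart count as too close to call; the free energies are for 298.15 K, each molecule taken as an ideal gas at 1 atm.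

The barriers in electronic energy are 22.8 kcal/mol for the difluoromethyl member and 17.2 kcal/mol for the 3-nitrophenyl member, a gap of 5.6 kcal/mol with the 3-nitrophenyl member as the lower.

In free energy the barrier is 20.3 kcal/mol for the difluoromethyl member and 15.3 kcal/mol for the 3-nitrophenyl member; between the two lies a gap of 5.0 kcal/mol, the 3-nitrophenyl member being the lower.

The barriers move by -2.5 kcal/mol for the difluoromethyl member and by -1.9 kcal/mol for the 3-nitrophenyl member between electronic energy and free energy: the gap (the 3-nitrophenyl member's barrier less the difluoromethyl member's) goes from -5.6 kcal/mol to -5.0 kcal/mol and so moves by 0.6 kcal/mol.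

Among 240 counted pairs that 221 reactions of the class form, barriers move by 2.0 kcal/mol in the median, gaps by 0.3 kcal/mol, each taken without its sign; in eight of ten pairs the gap moves by 0.6 kcal/mol at most; 117 of the pairs have a gap that is called in electronic energy: in free energy the order is kept in 109 of these, turned round in none and too close to call in 8; this pair is one of those counted.

With a further pair of the class in view, the gap in electronic energy stands for the gap in free energy, give or take 0.6 kcal/mol in eight cases of ten; the barriers themselves move at least twice as far: 2.0 kcal/mol in the median against 0.3 kcal/mol; what is counted is how the change of the kind of energy carries through a pair, not the error of the harmonic treatment.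

This pair's gap moves by 0.6 kcal/mol, within the 0.6 kcal/mol that eight of ten keep; and the order stands: the lower barrier is the 3-nitrophenyl member's in electronic energy and in free energy.

How often such an estimate holds was counted on some computed cases of the class; for further cases it may hold less often.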